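`[C:6]([NH:5][c:1]1[cH:4]cccc1Cl)([C:2](=[O:7])[NH:8]c1cc(c(OCC(=O)O)cc1)F)=[O:9]`

Walk it from the acid end: a carboxylic acid, a methylene, then an ether oxygen on a benzene ring carrying fluorine beside that oxygen. Across the ring from the ether oxygen sits N8, which leads into C2 with its carbonyl oxygen O7. C2 is bonded straight to C6, which holds carbonyl oxygen O9 and N5. N5 carries H5 and the second benzene ring through C1, with chlorine on one ortho carbon and C4 as the other ortho carbon. The moving part is C6-N5. The step is a turn around the bond from carbon to nitrogen of an N-aryl amide. Start and end share one drawing, and every bond stays in place. Behind both geometries and energies stands a neural network potential, OrbMol v2.

The forecaster began with the aryl ring on the oxygen side of C6-N5, H5 aimed at O7 and touching the ortho chlorine, and judged this start unusually well stabilised, helped by a ring lying almost coplanar with the hydrogen on C4 near O9. Rotation, the forecaster reasoned, broke the overlap between the N5 lone pair and the C6 carbonyl. The aryl ring competed for that lone pair, which pulled the barrier down, though the ortho chlorine twisted the ring and limited the competition. The electron-withdrawing carbonyl next door made C6 hungrier for donation and pushed the barrier up, and the hydrogen bond to O7 was lost on the climb, so the forecaster settled on a barrier somewhat above that of a plain anilide. In the end state H5 sat beside O9 and the twisted chlorinated ring pressed against the second amide unit, at the cost of the contact to O7 and of conjugation, with some relief from twisting about the central carbon-carbon bond. At the saddle the forecaster pictured N5 pyramidal with the partial double bond gone, and C6-N5 stretched accordingly.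

Now for what the calculation found. The side of O9 is held by C1 before the turn and by H5 after the turn. At the saddle point the torsion O9-C6-N5-H5 comes to 57°; it is about 180° before the turn and about 0° after the turn. At the saddle point the dihedral angle O9-C6-N5-C1 comes to -72°; it is about 0° before the turn and about -165° after the turn. At the transition state both groups on N5 lean toward O9, one on each face of the carbonyl plane. At the transition state C6-N5 is 1.43 Å; it is 1.34 Å before the turn and 1.35 Å after the turn. The guess of 1.43 Å for the axis at the saddle point met the computed value. The total of the bond angles around N5 reads about 340° in the transition structure, against 360° before the turn and 359° after the turn. H5···O7 is 2.1 Å before the turn, 3.4 Å at the saddle point and 3.8 Å after the turn. N5-C1 turns as well on the way. The twist about N5-C1 (zero when flat) is about 5° before the turn, about 35° at the saddle point and about 55° after the turn. Before the turn the tilt about C2-C6, counted from flat, is about 0°, at the saddle point about 15°, after the turn about 15°. Only one of the two ways over the top was computed.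

On to the energies. Barriers count from the starting minimum, as gas-phase electronic energy. The climb costs a 25.6 kcal/mol barrier. The path began from a single initial conformer. The forecast of 19.0 kcal/mol for the barrier turned out 6.6 kcal/mol too low. The end lies 8.3 kcal/mol above the start. The end minimum sits behind a return barrier of 17.3 kcal/mol. The guess for the end minus the start, 8.0 kcal/mol, proved 0.3 kcal/mol too low. The potential approximates ωB97M-V/def2-TZVPD.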